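The forecaster saw the structures, the bonds that change, the level, the medium and what was asked. Every number of the calculation stayed hidden from it. The step as drawn is `C=C[C:4](C(=O)OC)=[N+:3]=[N-:6].N#CC[C:7]#[CH:5]>>C=C[C@:4]1(C(=O)OC)[N:3]=[N:6][C:7](CC#N)=[CH:5]1`. As drawn, from left to right, this step is a 1,3-dipolar cycloaddition of a diazo compound to an alkyne. Partner A is `C=C[C:4](=[N+:3]=[N-:6])C(=O)OC`, which bears N3, C4 and N6, and partner B is `[CH:5]#[C:7]CC#N`, which bears C5 and C7. In partner A, C4 carries a vinyl group and an ester group, and N3 links it to the terminal nitrogen N6. In partner B, C5 carries the hydrogen of the triple bond and C7 carries the cyanomethyl group. Two bonds form, C4-C5 and N6-C7, so a ring of five atoms closes: C4, N3, N6, C7 and C5. C4-N3 drops to a single bond, and C5-C7 drops to a double bond in the ring.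

The forecaster pictured C4 as a nucleophilic carbon and C5 as the better acceptor of the alkyne. It expected the cyanomethyl group to pull some electron density out of the triple bond. The forecaster judged N6 the weaker nucleophile and C7 the more substituted alkyne carbon. It therefore expected C4-C5 to be the shorter forming bond at the saddle point, and it expected N6-C7 to be the longer one. The forecaster reasoned that converting the triple bond into a double bond would cost little distortion, so the transition state should be early. It argued that the ester group would stabilise the dipole and that the alkyne would be activated to a limited degree. The forecaster concluded that these two effects would fix the height of the barrier.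

The calculation takes up the forming bonds next. The optimised saddle point has C4-C5 measuring 2.23 Å at the transition state. The forecast of 2.22 Å for C4-C5 was 0.01 Å too short, which counts as a hit. The same structure has N6-C7 measuring 2.19 Å. The forecast of 2.55 Å for N6-C7 was 0.36 Å too long. The closed ring has C4-C5 measuring 1.51 Å at the product end of the path and N6-C7 measuring 1.43 Å.

Bond orders are Wiberg bond orders in the IAO basis and charges are IAO charges, at B3LYP-D3(BJ)/def2-SVP. How far have the two new bonds come at the saddle point? C4-C5 stands at 30% of its change in bond order at the transition state, and N6-C7 stands at 28% of its change in bond order. The two forming bonds have made 29% of their change in bond order on average. The blind forecast that the transition state would be early holds: the saddle point is early. Along the path the bonds change in one stage. The bond order of C4-C5 at the transition state, 0.30, and that of N6-C7, 0.30, are about the same, and the structure has a synchronicity of 0.96 at the transition state. The multiple bonds appear as C4-N3 with a bond order of 1.20 at the transition state, C5-C7 with a bond order of 2.51 and N3-N6 with a bond order of 2.29. Charge passes between the two molecules as well: partner A has given up 0.06 e of charge at the transition state, and partner B has taken up 0.06 e of charge at the transition state. On the frontier orbitals, the gap from the HOMO of partner A to the LUMO of partner B at B3LYP-D3(BJ)/def2-SVP, 6.2 eV, and the gap from the HOMO of partner B to the LUMO of partner A at B3LYP-D3(BJ)/def2-SVP, 6.0 eV, are about the same.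

Unless the sentence names something else, read every energy as electronic energy with zero-point energy at ωB97M-V/def2-TZVP on geometries from B3LYP-D3(BJ)/def2-SVP in the gas phase and every barrier as measured from the separated molecules. The climb to the saddle point divides into distortion and interaction. The 21.3 kcal/mol of electronic energy to distort partner A, the 9.8 kcal/mol of electronic energy to distort partner B and the electronic interaction energy of -16.7 kcal/mol between them add up to the barrier of 14.4 kcal/mol in electronic energy above the separated molecules at B3LYP-D3(BJ)/def2-SVP in the gas phase. The surrounding medium comes in next. The barrier, counted from the separated molecules, rises by 1.3 kcal/mol on the way from the gas phase into the SMD (solvation model based on density) continuum model of acetonitrile, at B3LYP-D3(BJ)/def2-SVP, in electronic energy. Across the whole step stands a -42.1 kcal/mol reaction energy between the separate, relaxed molecules of the two sides, in electronic energy with zero-point energy at ωB97M-V/def2-TZVP//B3LYP-D3(BJ)/def2-SVP in the gas phase. The height of the barrier remains. One set of structures, the saddle point and the minima on both sides as optimised at B3LYP-D3(BJ)/def2-SVP, gives a barrier in electronic energy with zero-point energy above the separated molecules in the gas phase of 15.0 kcal/mol at B3LYP-D3(BJ)/def2-SVP, 17.9 kcal/mol at B3LYP-D3(BJ)/def2-TZVP, 21.4 kcal/mol at M06-2X/def2-TZVP, 18.7 kcal/mol at ωB97X-D/def2-SVP and 19.0 kcal/mol at ωB97M-V/def2-TZVP. The blind forecast of 19.0 kcal/mol for the barrier in electronic energy with zero-point energy above the separated molecules at ωB97M-V/def2-TZVP//B3LYP-D3(BJ)/def2-SVP in the gas phase was exactly right, which counts as a hit.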